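Bonds to make and break in `C[C:5](/[CH:6]=[C:3](/c1cc(F)cc(F)c1)[CH:1]=[CH2:9])=[C:7]=O>>C[C:5]1=[CH:6][C:3](c2cc(F)cc(F)c2)=[CH:1][CH2:9][C:7]1=O`: C7-C9 forms; C7-C5, C6-C3 and C1-C9 each drops to a single bond; C5-C6 and C3-C1 each rises to a double bond. The step drawn here, read from left to right, is a six-electron ring closure of a dienylketene to a cyclohexa-2,4-dienone. Notes on the reactant, one chain end to the other. C7 is the ketene carbon, double-bonded to oxygen and to C5. C5 carries a methyl group and has a single bond to C6, which bears one hydrogen. C6 is double-bonded to C3. C3 carries the difluorophenyl group, with its two fluorines meta to the point of attachment, and has a single bond to C1. C1 bears one hydrogen and is double-bonded to C9, the terminal methylene carbon with its two hydrogens. As drawn, C5 and C1 stand cis across the C6-C3 double bond, and the aryl group stands trans to C5. The two chain ends, C7 and C9, are the atoms that join. In the product the six-membered ring is all carbon and runs C7, C5, C6, C3, C1, C9. C7 is now a ring ketone carbon flanked by C5 and C9, and C9 is the one ring carbon with two hydrogens. Every structure stays as optimised in the gas phase; a solvent model changes the energy alone; the barriers told here are electronic energies, all at B3LYP-D3(BJ)/def2-SVP; as its zero a barrier has the minimum at the reactant end of the path. In the gas phase this step's barrier is 6.4 kcal/mol; in a conductor-like polarizable continuum model of acetonitrile it is 5.9 kcal/mol: a change of -0.5 kcal/mol. With 67 steps of this class counted, a median shift of -0.4 kcal/mol is found, and a span of -0.5 kcal/mol to -0.1 kcal/mol for eight of ten; this step belongs to those counted and lies at the lower edge of that span. Where a further step of this class comes in, the class's rule gives that step's barrier in the conductor-like model of acetonitrile as the one in the gas phase less 0.4 kcal/mol, in most cases within 0.3 kcal/mol, the farthest that the span runs from its median; the margin tells how well the one medium's barrier can stand in for the other's, nothing on the continuum model's accuracy; with 0.3 kcal/mol of margin on 0.4 kcal/mol, eight cases of ten share the sign of the shift, while its size runs from -0.5 kcal/mol to -0.1 kcal/mol. Taking this step as the case, 6.4 kcal/mol less 0.4 kcal/mol is 6.0 kcal/mol, and the calculation in the conductor-like model of acetonitrile has 5.9 kcal/mol; the gap, 0.1 kcal/mol, lies inside the margin; with nothing taken off the gap would be 0.5 kcal/mol.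

How often such an estimate holds was counted on some computed cases of the class; for further cases it may hold less often.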